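Exam question: trace the step `Clc1ccccc1[N:3]=[N+:5]=[N-:7].CO/[CH:6]=[CH:9]/[N+](=O)[O-]>>CO[C@@H:6]1[N:7]=[N:5][N:3](c2ccccc2Cl)[C@H:9]1[N+](=O)[O-]` from the reactant end to the product end, and state where its transition state lies and how high the barrier is.

Answer: two bonds have to be made, N3-C9 and N7-C6, and as drawn no bond has to be broken outright. N3 is the azide nitrogen that carries the chlorophenyl ring, N5 is the middle nitrogen, and N7 is the terminal one. C9 is the alkene carbon that carries the nitro group, and C6 is the alkene carbon that carries the methoxy group. In the drawing, N3 ends up bonded to C9 and N7 to C6. The double bond C9-C6 drops to a single bond, and N3-N5 drops to a single bond as well. N7-N5 is drawn double on both sides. In the azide, N5 carries a formal positive charge and N7 a formal negative charge; in the drawn ring these two atoms carry neither. The drawn product holds a ring of five atoms, N3, N5, N7, C6 and C9, with the chlorophenyl ring on N3, the nitro group on C9 and the methoxy group on C6.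

As drawn, from left to right, this step is a 1,3-dipolar cycloaddition of an azide to an alkene.

Three things stay open and can come only from the calculation: where the transition state lies, how far the forming bonds have changed there, and how high the barrier is. For the numbers, here the level is B3LYP-D3(BJ)/def2-SVP in the gas phase, energies are told in electronic energy and a barrier is measured from the complex of the two partners, save where something else is named. For the bonds, by bond order is meant the Wiberg bond order in the IAO basis, by charge the IAO charge. The path has a single stage.

The pairs to watch are N3 with C9 and N7 with C6. Once 4% of the stretch of the path in which the bonds change lies behind, the electronic energy at B3LYP-D3(BJ)/def2-SVP in the gas phase has come to 13.1 kcal/mol above the complex of the two partners; N3-C9 measures 2.46 Å (bond order 0.05), N7-C6 measures 2.48 Å (0.07).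

Where does the transition state lie on the way to N3-C9 and N7-C6? 49% of the stretch of the path in which the bonds change lies before the transition state. How far have N3-C9 and N7-C6 come in bond order at the transition state? The two forming bonds have made 41% of their change in bond order at the transition state, on average: by that measure (under 40% early, over 60% late) it is central; where it lies on the way, in per cent of the stretch, is another measure. How high is the barrier on the way to N3-C9 and N7-C6? The calculation gives a 25.6 kcal/mol barrier in electronic energy above the complex of the two partners at B3LYP-D3(BJ)/def2-SVP in the gas phase. Right beside that comes a 28.4 kcal/mol barrier in electronic energy above the complex of the two partners at ωB97M-V/def2-TZVP//B3LYP-D3(BJ)/def2-SVP in the gas phase.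

The two bonds to read next are N3-C9 and N7-C6. Once 74% of the stretch of the path in which the bonds change lies behind, the electronic energy at B3LYP-D3(BJ)/def2-SVP in the gas phase has come to 16.3 kcal/mol above the complex of the two partners; N3-C9 measures 1.83 Å (bond order 0.67), N7-C6 measures 1.72 Å (0.75). From the point at 74% of that stretch the energy has 29.9 kcal/mol yet to fall to the minimum at the product end of the path. The step comes out with a -13.6 kcal/mol reaction energy in electronic energy between the minima at the two ends of the path at B3LYP-D3(BJ)/def2-SVP in the gas phase. B3LYP-D3(BJ)/def2-SVP puts this step's reaction energy too high: on the same geometries ωB97M-V/def2-TZVP gives -21.8 kcal/mol.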